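`C[N+:3](=[CH2:6])[N-:1]C(=O)C(F)(F)F.OC[C:9]#[CH:8]`

The bonds at issue, C6-C9 and N1-C8, are read from the labelled reaction `C[N+:3](=[CH2:6])[N-:1]C(=O)C(F)(F)F.OC[C:9]#[CH:8]>>C[N:3]1[CH2:6][C:9](CO)=[CH:8][N:1]1C(=O)C(F)(F)F`. As drawn, from left to right, this step is a 1,3-dipolar cycloaddition of an azomethine imine to an alkyne. The azomethine imine is neutral overall and carries two formal charges: N3 bears the positive charge, a methyl group and a double bond to the methylene carbon C6, and it is bonded to N1, which bears the negative charge and a trifluoroacetyl group. In the alkyne, C8 is the terminal carbon and bears a hydrogen, and C9 bears a hydroxymethyl group. C6-C9 joins the methylene end of the azomethine imine to the substituted alkyne carbon, and N1-C8 joins the negatively charged nitrogen to the terminal alkyne carbon. No bond breaks outright as drawn: C6-N3 drops to a single bond, and C9-C8, a triple bond in the alkyne, is a double bond in the product. The product carries no formal charges. Its ring has five atoms: N3, C6, C9, C8 and N1. Every barrier here is an electronic energy at B3LYP-D3(BJ)/def2-SVP; the geometries are those optimised in the gas phase, and a solvent model enters by single-point energies on them; barriers are heights above the separated molecules. This step's barrier is 9.0 kcal/mol in a conductor-like polarizable continuum model of acetonitrile and 8.6 kcal/mol in the SMD (solvation model based on density) continuum model of acetonitrile; that makes a shift of -0.4 kcal/mol. In the class as counted, 207 steps, this change of model moves the barrier by -0.7 kcal/mol in the median; -1.3 kcal/mol to -0.3 kcal/mol covers eight of ten steps; this step, itself counted, lies within that span. If a further step of this class is in question, the class's rule gives that step's barrier in the SMD model of acetonitrile as the one in the conductor-like model of acetonitrile less 0.7 kcal/mol, plus or minus 0.6 kcal/mol, the span's greatest distance from the median; no error of a continuum model is in that margin, only the spread of the shift; with 0.6 kcal/mol of margin on 0.7 kcal/mol, eight cases of ten share the sign of the shift, while its size runs from -1.3 kcal/mol to -0.3 kcal/mol. This step's barrier by the rule is 9.0 kcal/mol less 0.7 kcal/mol, which is 8.3 kcal/mol; computed in the SMD model of acetonitrile, the barrier is 8.6 kcal/mol, and that leaves 0.3 kcal/mol, inside the margin; had nothing been taken off, 0.4 kcal/mol would lie between the two.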